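The bonds that have to be made and broken are named by the atom labels in `CCC/[CH:1]=[CH:3]/[CH2:9][B:7](C)C>>CCC[C@@H:1]([CH:3]=[CH2:9])[B:7](C)C`. As drawn, from left to right, this step is a 1,3-borotropic shift of an allylboron compound. B7-C1 is the bond to make and B7-C9 the bond to break. Boron keeps its two methyl groups on both sides of the arrow, and neither of those bonds changes. The reactant is a neutral, open-chain molecule with no ring anywhere in it. The four atoms in play are linked in a row: B7 to C9, C9 to C3, C3 to C1. At one end of that row, C1 carries a propyl group and one hydrogen. C1 is joined to C3 by a double bond, drawn trans, with the propyl group on one side and C9 on the other. C3 carries one hydrogen. C9 is a methylene carbon, held by single bonds to C3 and to B7. B7 has three carbon neighbours, C9 and the two methyl carbons, and carries no formal charge. The double bond has to change place along with the boron: C9-C3 rises to a double bond, and C3-C1 drops to a single bond. The propyl group and the methyl groups stand outside these bond changes as drawn. In the product `[CH2:9]=[CH:3][C@H:1](CCC)[B:7](C)C`, the new bonds are B7-C1 and the double bond C9-C3. C1 now bears boron, the propyl group, one hydrogen and C3, and it is a stereocentre as drawn. C9 is a methylene end with no bond to boron. Both barriers are electronic energies in the gas phase, counted from the reactant at its lowest located minimum, on geometries from B3LYP-D3(BJ)/def2-SVP. This step's barrier reads 11.2 kcal/mol at M06-2X/def2-TZVP and 12.7 kcal/mol at ωB97M-V/def2-TZVP, a move by +1.5 kcal/mol. The 131 steps of its class computed alike show +1.5 kcal/mol in the median for that change, eight of ten between +1.2 kcal/mol and +1.8 kcal/mol: this step lies inside that span. Add the class's median to a barrier at M06-2X/def2-TZVP: in eight of ten or more of these steps the sum lay within 0.3 kcal/mol of the barrier at ωB97M-V/def2-TZVP; on a next step of the class allow for as much. For this step too the sum came within the allowance: 12.7 kcal/mol, 0.0 kcal/mol from its barrier at ωB97M-V/def2-TZVP; with nothing added the two barriers lie 1.5 kcal/mol apart; this step is one of the 131 steps counted.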